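In `CCC(=O)[C:1]1=[CH:9][CH2:8]N(C)[CH2:7]1>>CCC(=O)[c:1]1[cH:9][cH:8]n(C)[cH:7]1.[H][H]` the ring carries a methyl group on its nitrogen. The two ring carbons beside that nitrogen are C7 and C8, and each holds a hydrogen that leaves: H7 on C7 and H8 on C8. C7 is joined to C1, which bears the ketone group. C8 is joined to C9, and C1 and C9 share the double bond of the ring as drawn. On the right-hand side the methyl group and the ketone group stand where they stood, C7 and C8 each keep one hydrogen, and the two departing hydrogens appear as a separate molecule.

As drawn, from left to right, this step is a loss of dihydrogen from a five-membered ring (a 1,4-elimination across the ring).

Which bonds have to change? H8-C8 and C7-H7 break, and H8-H7 forms. Within the ring, C8-C9 and C1-C7 gain double-bond character, and C9-C1 drops to a single bond.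

What would one expect from these structures alone? The forecaster pictured a cyclic arrangement in which the pi electrons of C1-C9 would shift toward C7-C1 and C8-C9. It expected a single concerted stage with no intermediate.

How high should such a step be? The forecaster reasoned that two carbon-hydrogen bonds would have to stretch before the new hydrogen-hydrogen bond could pay back much energy. It also argued that the nitrogen lone pair and the ketone should soften those carbon-hydrogen bonds somewhat. The forecaster concluded that the barrier should lie a little below that of a plain hydrocarbon case.

Where should the transition state fall, and in what sequence should the bonds move? The forecaster reasoned that bond breaking would dominate the early part of the path and that the gain from the product ring would arrive late. It expected a central transition state, with the carbon-hydrogen bonds partly broken and the hydrogen-hydrogen bond partly formed. The forecaster assumed that the hydrogens would have to move away from carbon before their mutual distance could close. It expected H8-C8 to change before H8-H7 along the path.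

Now the path itself. The level is B3LYP-D3(BJ)/def2-SVP in the gas phase and the energies are given in electronic energy, unless something else is named; a barrier is counted from the minimum at the reactant end of the path. By bond order is meant the Wiberg bond order in the IAO basis. Three contacts are worth watching, all of them around the two departing hydrogens: H8-H7, H8-C8 and C7-H7. In the calculation, at 26% of the stretch of the path in which the bonds change the electronic energy at B3LYP-D3(BJ)/def2-SVP in the gas phase is 41.7 kcal/mol above the minimum at the reactant end of the path, with H8-H7 at 1.28 Å (bond order 0.23), H8-C8 at 1.42 Å (0.61), C7-H7 at 1.38 Å (0.65).

Where on the stretch does the saddle point stand? The transition state comes at 36% of the stretch of the path in which the bonds change. The blind forecast that the transition state would be central holds: judged by how far the bond changes have come, the transition state is central.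

How high is that saddle point? The calculation places there a barrier of 44.7 kcal/mol in electronic energy above the minimum at the reactant end of the path at B3LYP-D3(BJ)/def2-SVP in the gas phase. Beside it stands a barrier of 47.1 kcal/mol in electronic energy above the minimum at the reactant end of the path at ωB97M-V/def2-TZVP//B3LYP-D3(BJ)/def2-SVP in the gas phase. For the height itself, the blind forecast of 48.0 kcal/mol for the barrier in electronic energy above the minimum at the reactant end of the path at B3LYP-D3(BJ)/def2-SVP in the gas phase lies 3.3 kcal/mol over the calculated value.

Do the bonds around the two hydrogens go one after the other, or do they move as a set? Along the path H8-C8 and C7-H7 change together. Along the path C7-H7 and H8-H7 change together. On the sequence of the two bonds to H8, the blind forecast that H8-C8 would change before H8-H7 along the path has the numbers leaning its way: the bond orders put H8-C8 ahead, though its lead is not wide enough on every measure for a firm call. The forecast that the path would run in one stage holds: along the path the bonds change in one stage.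

How do the same three contacts stand at the close of the stretch? The computed path shows that at 99% of the stretch of the path in which the bonds change the electronic energy at B3LYP-D3(BJ)/def2-SVP in the gas phase is 12.7 kcal/mol above the minimum at the reactant end of the path, with H8-H7 at 0.77 Å (bond order 0.93), H8-C8 at 2.15 Å (0.04), C7-H7 at 2.12 Å (0.04). At 99% of that stretch the path is not yet at its end: the energy there lies 12.1 kcal/mol above the minimum at the product end of the path. The step has a reaction energy of 0.6 kcal/mol in electronic energy between the minima at the two ends of the path at B3LYP-D3(BJ)/def2-SVP in the gas phase.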